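I start at the reactant end: two partners, each bonded as drawn, no bond changed yet. The step is `COCc1cccc([C:2]#[N+:5][S-:3])c1.Br[C:7]#[CH:8]>>COCc1cccc(-[c:2]2[n:5][s:3][cH:8][c:7]2Br)c1`.

I take the left partner now. C2 is bonded to an aryl ring. That ring also carries a methoxymethyl group, meta to C2. C2 is triple-bonded to N5. N5 holds a formal positive charge. S3 is bonded to N5 and holds a formal negative charge. So three atoms are linked in sequence, with C2 and S3 as the two ends.

The right partner is small. C7 bears the bromine, C8 bears the hydrogen, and C7-C8 is drawn as a triple bond.

Now the right side of the arrow. The product holds a five-membered ring. Going round it, I meet C2, N5, S3, C8 and C7, then C2 again. Two bonds form: C2-C7 and S3-C8. Neither partner loses an atom. N5 stays bonded to S3. The bromine stays on C7, the hydrogen stays on C8, and C2 keeps its aryl ring. C2-N5, triple on the left, is a ring bond on the right. C7-C8 is a ring bond there too.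

The step drawn here, read from left to right, is a 1,3-dipolar cycloaddition of a nitrile sulfide to an alkyne.

I need a convention for the energies. The level is B3LYP-D3(BJ)/def2-SVP in the gas phase and the energies are given in electronic energy, unless something else is named; a barrier is counted from the complex of the two partners. I also need a measure for the bonds. By bond order is meant the Wiberg bond order in the IAO basis.

Where does the transition state lie? The transition state lies at 24% of the stretch of the path in which the bonds change.

How far have the bond changes come there? Judged by how far the bond changes have come, the transition state is early.

How long are C2-C7 and S3-C8 at that point? At 24% of the stretch of the path in which the bonds change the electronic energy at B3LYP-D3(BJ)/def2-SVP in the gas phase is 15.0 kcal/mol above the complex of the two partners, with C2-C7 at 2.39 Å (bond order 0.20), S3-C8 at 2.66 Å (0.26).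

How high is the barrier? The climb comes out as a barrier of 15.0 kcal/mol in electronic energy above the complex of the two partners at B3LYP-D3(BJ)/def2-SVP in the gas phase. Beside it stands a barrier of 17.1 kcal/mol in electronic energy above the complex of the two partners at ωB97M-V/def2-TZVP//B3LYP-D3(BJ)/def2-SVP in the gas phase.

I commit to a single picture of the path. Along the path the bonds change in one stage.

Where do C2-C7 and S3-C8 stand past the barrier? At 73% of the stretch of the path in which the bonds change the electronic energy at B3LYP-D3(BJ)/def2-SVP in the gas phase is 32.9 kcal/mol below the complex of the two partners, with C2-C7 at 1.62 Å (bond order 0.99), S3-C8 at 2.22 Å (0.89). The point at 73% of that stretch is not the path's end: its energy stands 42.2 kcal/mol above the minimum at the product end of the path. The calculation gives a reaction energy of -75.1 kcal/mol in electronic energy between the minima at the two ends of the path at B3LYP-D3(BJ)/def2-SVP in the gas phase. On the same geometries the more reliable ωB97M-V/def2-TZVP gives this step a reaction energy of -83.8 kcal/mol.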